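How high is the barrier when an amide turns about its carbon-nitrogen bond with an aromatic ring on the nitrogen? The neural network potential OrbMol v2 provided both energies and geometries. Two drawings pose the question: `[C:4](Cl)(Cl)([C:3]([NH:6][c:2]1sc(-c2ccc([N+](=O)[O-])cc2)nn1)=[O:5])Cl` (molecule A) and `c1(ccc[cH:12][c:8]1[NH:7][C:11]([C:9]1=[C:14](OCCS1)C)=[O:10])-c1ccccc1` (molecule B). Each shows a rotation about the carbon-nitrogen bond of an N-aryl amide. The moving parts read alike: the carbonyl carbons C3 and C11 hold the oxygens O5 and O10 and the nitrogens N6 and N7, and each nitrogen bears a hydrogen, H6 or H7, and a ring carbon, C2 or C8. They part in the groups around that core. C3 carries a trichloromethyl group through C4, whereas C11 carries C9, an alkene carbon of a dihydro-oxathiine ring; C9 is bonded to the ring sulfur and to C14, which holds a methyl group and the ring oxygen. C2 belongs to a thiadiazole ring, where it sits between a ring nitrogen and the ring sulfur, and that ring bears a nitrophenyl group at its far carbon. C8 belongs to a benzene ring with a phenyl group on one neighbouring carbon and the unsubstituted C12 on the other. Counting starts at the first minimum, in gas-phase electronic energy. The calculation gives a barrier of 18.5 kcal/mol for molecule A and a barrier of 13.5 kcal/mol for molecule B. A single starting conformer stands behind each barrier. At the start C2 of molecule A stands on the side of O5, and at the end H6 does. At the start C3-N6 of molecule A is 1.36 Å, at the transition state 1.43 Å, at the end 1.38 Å. A turn about N6-C2 of molecule A comes with the motion, and a turn about C3-C4 of molecule A comes with the motion. The end of molecule A lies 9.7 kcal/mol above the start. OrbMol v2 was trained to match ωB97M-V in def2-TZVPD. The side of O10 of molecule B is held by C8 at the start and by H7 at the end. The torsion angle O10-C11-N7-H7 of molecule B moves from about -175° through 73° at the saddle to about 10°. At the saddle point the torsion O10-C11-N7-C8 of molecule B comes to -62°; it is about 5° at the start and about -170° at the end. At the transition state both groups on N7 of molecule B lean toward O10, one on each face of the carbonyl plane. C11-N7 of molecule B reads 1.45 Å at the saddle point, against 1.37 Å at the start and 1.37 Å at the end. At the transition state the sum of the three bond angles at N7 of molecule B comes to about 345°; it is 360° at the start and 360° at the end. One saddle point was computed per molecule, and more may exist. N7-C8 of molecule B turns as well on the way. The twist about C9-C11 (zero when flat) of molecule B is about 30° at the start, about 5° in the transition structure and about 60° at the end, and at the saddle point the tilt about N7-C8, counted from flat, of molecule B comes to about 30°; it is about 5° at the start and about 45° at the end. These molecules differ in more than the groups beside the axis. The step of molecule B ends 2.9 kcal/mol above its start, which leaves 10.6 kcal/mol for the reverse step of molecule B. Molecule A has the higher barrier, 5.0 kcal/mol above that of molecule B.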